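On the alkene side of `[N-:7]=[N+:8]=[O:6].CC(=O)O[C:2]1=[CH:3]CCC1>>CC(=O)O[C@:2]12CCC[C@H:3]1[O:6][N:8]=[N:7]2`, C2 carries the acetoxy group through its ester oxygen and C3 carries a hydrogen, and both carbons belong to a five-membered carbon ring. The step drawn here, read from left to right, is a 1,3-dipolar cycloaddition of nitrous oxide to an alkene. Nitrous oxide is drawn as a chain of three atoms, N7, N8 and O6, with a negative formal charge on N7 and a positive one on N8. The double bond of the alkene joins C2 and C3, and the other three ring carbons are methylene groups. At one end of the chain, O6-C3 forms, joining oxygen to the carbon that bears the hydrogen. At the other end, N7-C2 forms, placing nitrogen on the carbon that holds the acetoxy group. C3-C2 drops to a single bond, and O6-N8 drops to a single bond as well. C2 then has four neighbours: the ester oxygen, N7, C3 and a ring methylene. C3 has O6, C2, a ring methylene and its hydrogen. The product carries no formal charges on N7 and N8, and the atoms C2, C3, O6, N8 and N7 make up a new ring that shares C2 and C3 with the original carbon ring. Both C2 and C3 are stereocentres as drawn. Each barrier stands above the separated molecules; no structure was relaxed in a solvent model: each such model acts on the gas-phase geometries as they are; every barrier here is an electronic energy at B3LYP-D3(BJ)/def2-SVP. This step has a barrier of 22.8 kcal/mol in a conductor-like polarizable continuum model of acetonitrile and one of 21.3 kcal/mol in the SMD (solvation model based on density) continuum model of acetonitrile, a shift of -1.5 kcal/mol with the change of model. In the class as counted, 284 steps, eight of ten shifts lie from -1.9 kcal/mol to -1.2 kcal/mol, around a median of -1.5 kcal/mol; this step belongs to those counted and lies within that span. For a further step that belongs to this class, take 1.5 kcal/mol off its barrier in the conductor-like model of acetonitrile to estimate the one in the SMD model of acetonitrile; the margin that goes with the estimate is 0.4 kcal/mol, the farthest that the span runs from its median; such a margin leaves each model's own error aside. For the step at hand, 22.8 kcal/mol less 1.5 kcal/mol gives 21.3 kcal/mol, the very value computed in the SMD model of acetonitrile, to the tenth; with nothing taken off the gap would be 1.5 kcal/mol.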